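`Fc1ccc([C@@H:5]2[CH2:6][CH:4]=[N:8]2)cc1>>Fc1ccc(/[CH:5]=[N:8]\[CH:4]=[CH2:6])cc1`

`C[C@H:5]1[CH2:6][CH:4]=[N:8]1>>C/[CH:5]=[N:8]\[CH:4]=[CH2:6]`

The two reactions shown share their class: either one, taken from left to right as drawn, is a four-electron ring opening of a 1-azetine.

Same in both members: the labelled atoms C4, C6, C5 and N8, and every bond change among them. On the left of the 4-fluorophenyl member and of the methyl member stands a four-membered ring of one nitrogen and three carbons, with one carbon-nitrogen double bond in it. On the right of each stands an open chain, its backbone running C5, N8, C4, C6. Bond by bond, for both members: C6-C5 breaks. C6-C4 rises to a double bond, and C6 becomes a methylene end. N8-C5 rises to a double bond. C4-N8 drops to a single bond.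

The one thing changed from member to member is the group on C5: a 4-fluorophenyl ring in the 4-fluorophenyl member, a methyl group in the methyl member. C5 is itself an atom whose bonds change, so on both sides the group sits directly on such an atom. On the left C5 is the saturated ring carbon bound to N8 and C6; on the right it is the chain end, double-bonded to N8. The fluorine of the 4-fluorophenyl member lies further off, at the para position of its ring.

For both members the reaction energy is taken between the reactant and the product, each at its lowest located minimum, right-hand side less left-hand side; the four reaction energies are computed at B3LYP-D3(BJ)/def2-SVP for the gas phase; reactants and products keep the structures optimised at B3LYP-D3(BJ)/def2-SVP, where their harmonic frequencies are computed as well; lower means further towards the negative; at 1.0 kcal/mol or less apart, two reaction energies are too close to call; the zero-point-corrected energy of a molecule is its electronic energy together with what its harmonic vibrations hold at absolute zero.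

In electronic energy the 4-fluorophenyl member shows a reaction energy of -9.3 kcal/mol, the methyl member one of -7.4 kcal/mol, so that the 4-fluorophenyl member lies 1.9 kcal/mol lower.

The reaction energies in the zero-point-corrected energy are -9.9 kcal/mol (the 4-fluorophenyl member) and -8.6 kcal/mol (the methyl member); the 4-fluorophenyl member's reaction energy is the lower of the two, by 1.3 kcal/mol.

The difference, the methyl member's reaction energy less the 4-fluorophenyl member's, is what a formal exchange would cost or give: the methyl member's reaction forwards together with the 4-fluorophenyl member's backwards.

On going from electronic energy to the zero-point-corrected energy the reaction energy of the 4-fluorophenyl member shifts by -0.6 kcal/mol, the one of the methyl member by -1.2 kcal/mol: the difference goes from +1.9 kcal/mol to +1.3 kcal/mol, a change of 0.6 kcal/mol.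

From 264 reactions of this class 313 pairs were formed and counted: signs aside, the median is 0.9 kcal/mol for a reaction energy's shift and 0.2 kcal/mol for a difference's change, and 0.3 kcal/mol bounds the change in eight pairs out of ten; a lower member is named in electronic energy in 232 pairs; in the zero-point-corrected energy that member stays lower in 228, gives way in none, and the call is too close in 4; this pair was itself counted.

On a further pair from this class, the difference in the zero-point-corrected energy can be put equal to the one in electronic energy, a rule that is off by 0.3 kcal/mol or less eight times out of ten; of the 232 ranked pairs the ranking survives in 228; for a single reaction energy the median shift is 0.9 kcal/mol, two times the difference's 0.2 kcal/mol or more; agreement between the two settings is counted; the accuracy of the harmonic treatment is a separate matter.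

Held against that rule, this pair's difference changes by 0.6 kcal/mol, outside the rule's 0.3 kcal/mol; in electronic energy as in the zero-point-corrected energy, the lower reaction energy belongs to the 4-fluorophenyl member.

How often such an estimate holds was counted on some computed cases of the class; for further cases it may hold less often.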